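`C[c:2]1[n:1][cH:4][n:3](C)[c:6]1O`

The bonds change in a ring of four atoms at the saddle point, and the atoms to follow are C2, C4, N3 and C6. The step is `C[c:2]1[n:1][cH:4][n:3](C)[c:6]1O>>C[C:2]1(/[C:6](O)=[N:3]/C)[N:1]=[CH:4]1`.

What does the reactant offer? In `C[c:2]1[n:1][cH:4][n:3](C)[c:6]1O` a five-membered ring holds N1, C2, C6, N3 and C4. C2 carries a methyl group, C6 the hydroxyl group, N3 a methyl group, and C4 sits between the two nitrogen atoms.

Which bonds must change as drawn? C2-C4 forms, across the five-membered ring, and N3-C4 breaks. With N1 already joined to both C2 and C4, the new bond closes a three-membered ring of C2, N1 and C4. The atoms N3 and C6 leave the old ring and remain attached to C2 through C6.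

What does the product look like? In `C[C:2]1(/[C:6](O)=[N:3]/C)[N:1]=[CH:4]1` the carbon C2 has four single bonds: to its methyl group, to N1, to C4 and to C6. The three-membered ring holds a double bond between N1 and C4, and outside it C6 holds the hydroxyl group and a double bond to N3.

Where were the structures found? The saddle point and the minima on both sides were optimised at B3LYP-D3(BJ)/def2-SVP in the gas phase. Every other level named below is a single point on those structures. As for the convention, what follows is electronic energy at B3LYP-D3(BJ)/def2-SVP in the gas phase wherever nothing else is named, with each barrier counted from the minimum at the reactant end of the path.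

How high is the climb at the level of the geometries, and how high does the product end lie? The calculation gives a barrier of 99.8 kcal/mol in electronic energy above the minimum at the reactant end of the path at B3LYP-D3(BJ)/def2-SVP in the gas phase. For the two ends it gives a 51.9 kcal/mol reaction energy in electronic energy between the minima at the two ends of the path at B3LYP-D3(BJ)/def2-SVP in the gas phase.

What happens to these numbers once the dispersion term is taken away? The calculation then gives a barrier of 99.5 kcal/mol in electronic energy above the minimum at the reactant end of the path at B3LYP/def2-SVP//B3LYP-D3(BJ)/def2-SVP in the gas phase, and beside it stands a 51.7 kcal/mol reaction energy in electronic energy between the minima at the two ends of the path at B3LYP/def2-SVP//B3LYP-D3(BJ)/def2-SVP in the gas phase. As for the term itself, at B3LYP-D3(BJ)/def2-SVP, in electronic energy, the D3(BJ) dispersion term moves the barrier, counted from the minimum at the reactant end of the path, by 0.3 kcal/mol, which counts as about the same.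

What does the remaining level give? Here the calculation gives a barrier of 94.8 kcal/mol in electronic energy above the minimum at the reactant end of the path at M06-2X/def2-TZVP//B3LYP-D3(BJ)/def2-SVP in the gas phase. For the two ends it gives a 48.0 kcal/mol reaction energy in electronic energy between the minima at the two ends of the path at M06-2X/def2-TZVP//B3LYP-D3(BJ)/def2-SVP in the gas phase. How does that barrier stand against the one at the geometries' own level? Set against B3LYP-D3(BJ)/def2-SVP, M06-2X/def2-TZVP//B3LYP-D3(BJ)/def2-SVP lowers the barrier, counted from the minimum at the reactant end of the path, by 5.0 kcal/mol, both in electronic energy in the gas phase.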